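In the reactant `O[C@H:5]1[CH:2]=[CH:6][C@@H:7]1O`, both hydroxyl groups sit directly on reacting atoms: C5 and C7 each carry one hydroxyl group and one hydrogen, and these two carbons are bonded to each other. Their neighbours C2 and C6, joined by the double bond of the ring, carry one hydrogen each and nothing else. The step as drawn leads to `O/[CH:5]=[CH:2]/[CH:6]=[CH:7]/O`. Its class: steps of two public data sets, computed anew, in which bonds between the same elements form, break and change their order in the same pattern.

The reactant is a cyclobutene. Four carbons make up its ring, in the sequence C5, C2, C6, C7, and the single bond C5-C7 stands opposite the double bond C2-C6. The stereocentres at C5 and C7 are drawn with the two hydroxyl groups trans to each other across the ring.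

The product is an open chain of the same four carbons, a butadiene with one hydroxyl group at each end. In this step C5-C7 breaks and the ring opens. The other carbon-carbon bonds change their order: C2-C6 drops to a single bond, while C5-C2 and C7-C6 each rise to a double bond. C5 and C7 are now alkene carbons, each still bearing its hydroxyl group and one hydrogen, and each new double bond is drawn with its hydroxyl group trans to the rest of the chain. Every carbon-oxygen bond and every bond to hydrogen is drawn alike on both sides. At the saddle point the reacting atoms C5, C2, C6 and C7 form a ring of four atoms.

Counted from the minimum at the reactant end of the path: electronic energies, gas phase, geometries from B3LYP-D3(BJ)/def2-SVP throughout. 0.0 kcal/mol: by so much this step's barrier moves from B3LYP/def2-SVP, 16.8 kcal/mol, to B3LYP-D3(BJ)/def2-SVP, 16.8 kcal/mol. Among the 40 steps of its class computed alike the median move is -0.4 kcal/mol; between -0.7 kcal/mol and -0.1 kcal/mol lie eight of ten: this step lies over the upper end of that span. The barrier at B3LYP/def2-SVP with the class's median added came within 0.3 kcal/mol of the barrier at B3LYP-D3(BJ)/def2-SVP in eight of ten or more of these steps: allow for as much on a next step of the class. For this step the sum did not come within the allowance: 16.4 kcal/mol, 0.4 kcal/mol from its barrier at B3LYP-D3(BJ)/def2-SVP; with nothing added the two barriers lie 0.0 kcal/mol apart; this step is one of the 40 steps counted.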